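Student: When somebody quotes a barrier for this ring closure, how far does the number depend on the level that was used?

Tutor: Let us begin with the molecule itself, `C[C:9](=[CH:8]/O)/[C:5](N)=[CH:4]\C`. Four carbon atoms form the reacting chain: C4, C5, C9 and C8. C4 is one end of the chain and carries a methyl group and a hydrogen. Its neighbour C5 bears the amino group. C9 carries a methyl group, and C8, the other end of the chain, bears the hydroxyl group and a hydrogen. As drawn, C5-C4 and C9-C8 are double bonds, and the link between them, C5-C9, is a single bond.

Now look at the product, `C[C:9]1=[C:5](N)[CH:4](C)[CH:8]1O`. The two ends of the chain are joined there: C8-C4 forms. C5-C4 drops to a single bond, C9-C8 drops to a single bond as well, and C5-C9 rises to a double bond. The amino group and one methyl group then sit on the double bond of the product, while the hydroxyl group and the other methyl group sit on the two saturated ring carbons. At the saddle point the reacting atoms form a ring of four atoms.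

Before any energy is named, we need a convention: the level is B3LYP-D3(BJ)/def2-SVP in the gas phase and the energies are given in electronic energy, unless something else is named; a barrier is counted from the minimum at the reactant end of the path. The saddle point and the minima on both sides of it were optimised at that level, and every other level is a single point on those geometries.

That leaves several questions. How high is the climb to the saddle point at each level? How do the two ends of the path stand against each other in energy? What does the dispersion term do to the barrier, and what does the change of level do?

The barriers come first: the barrier in electronic energy above the minimum at the reactant end of the path in the gas phase, always with the saddle point and the minima on both sides as optimised at B3LYP-D3(BJ)/def2-SVP, comes to 51.3 kcal/mol at B3LYP-D3(BJ)/def2-SVP, 50.9 kcal/mol at B3LYP/def2-SVP and 53.6 kcal/mol at ωB97M-V/def2-TZVP.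

Next, the reaction energies. With the geometry's own level the computation yields a reaction energy in electronic energy between the minima at the two ends of the path at B3LYP-D3(BJ)/def2-SVP in the gas phase that comes to 8.8 kcal/mol. Leaving the dispersion term out, one obtains a reaction energy in electronic energy between the minima at the two ends of the path at B3LYP/def2-SVP//B3LYP-D3(BJ)/def2-SVP in the gas phase that comes to 7.4 kcal/mol. The third level returns a reaction energy in electronic energy between the minima at the two ends of the path at ωB97M-V/def2-TZVP//B3LYP-D3(BJ)/def2-SVP in the gas phase that comes to 5.7 kcal/mol.

Now the shifts in the barrier, in the same order. As for dispersion, at B3LYP-D3(BJ)/def2-SVP, in electronic energy, the D3(BJ) dispersion term moves the barrier, counted from the minimum at the reactant end of the path, by 0.4 kcal/mol, which counts as about the same. As for the remaining level, set against B3LYP-D3(BJ)/def2-SVP, ωB97M-V/def2-TZVP//B3LYP-D3(BJ)/def2-SVP raises the barrier, counted from the minimum at the reactant end of the path, by 2.3 kcal/mol, both in electronic energy in the gas phase.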